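Question: for the fragmentation `C[C:2](C)([C:1](=O)O)[C:8](=O)[O:7]O>>C[C:2](C)=[C:8]=O.O=[C:1](O)[O:7]O`, how high is the barrier, and how does the number depend on the level at which it is evaluated?

Answer. Start with the structure of the reactant `C[C:2](C)([C:1](=O)O)[C:8](=O)[O:7]O`. C2 is a quaternary carbon. It bears two methyl groups, the carboxylic acid carbon C1 and the peroxy acid carbon C8. C8 carries a carbonyl oxygen and O7, and O7 is bonded to a hydroxyl oxygen. The products are the ketene `C[C:2](C)=[C:8]=O` and the peroxy compound `O=[C:1](O)[O:7]O`. Comparing the two sides shows what has to happen. C2-C1 breaks, which frees the acid carbon from the quaternary centre. C8-O7 breaks, which frees the hydroperoxy group from its carbonyl carbon. C1-O7 forms, which joins these two fragments. C2-C8 rises to a double bond, and this leaves the dimethyl ketene. The four atoms C1, C2, C8 and O7 are linked through these four bonds, and at the saddle point the reacting atoms form a ring of four atoms.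

Two bonds break and one bond forms in the same step. What does this exchange cost, and where does the product side lie relative to the reactant? Before any energy is quoted, the convention has to be fixed: the level is B3LYP-D3(BJ)/def2-SVP in the gas phase and the energies are given in electronic energy, unless something else is named; a barrier is counted from the minimum at the reactant end of the path. The saddle point and the minima on both sides were optimised at that level, and every other level is a single point on those structures.

At the level of the geometries the calculation gives a barrier of 64.9 kcal/mol in electronic energy above the minimum at the reactant end of the path at B3LYP-D3(BJ)/def2-SVP in the gas phase. For the product side it yields a reaction energy of 29.7 kcal/mol in electronic energy between the minima at the two ends of the path at B3LYP-D3(BJ)/def2-SVP in the gas phase.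

What remains of these numbers when the dispersion term is taken away? The step then has a barrier of 65.2 kcal/mol in electronic energy above the minimum at the reactant end of the path at B3LYP/def2-SVP//B3LYP-D3(BJ)/def2-SVP in the gas phase. Across the step this comes with a reaction energy of 28.5 kcal/mol in electronic energy between the minima at the two ends of the path at B3LYP/def2-SVP//B3LYP-D3(BJ)/def2-SVP in the gas phase. As for the term itself, at B3LYP-D3(BJ)/def2-SVP, in electronic energy, the D3(BJ) dispersion term moves the barrier, counted from the minimum at the reactant end of the path, by 0.3 kcal/mol, which counts as about the same.

What does the third level give? The single points produce a barrier of 63.4 kcal/mol in electronic energy above the minimum at the reactant end of the path at ωB97M-V/def2-TZVP//B3LYP-D3(BJ)/def2-SVP in the gas phase. The same single points lead to a reaction energy of 31.7 kcal/mol in electronic energy between the minima at the two ends of the path at ωB97M-V/def2-TZVP//B3LYP-D3(BJ)/def2-SVP in the gas phase. Set against the level of the geometries, in electronic energy in the gas phase, the change from B3LYP-D3(BJ)/def2-SVP to ωB97M-V/def2-TZVP//B3LYP-D3(BJ)/def2-SVP lowers the barrier, counted from the minimum at the reactant end of the path, by 1.5 kcal/mol.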